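Two bonds have to be made in `C[c:1]1[n:8][n:6][cH:11][n:9][n:10]1.CS/[CH:5]=[CH:4]/C>>CS[C@@H:5]1[C@@:1]2(C)[N:8]=[N:6][C@H:11]([N:9]=[N:10]2)[C@H:4]1C`: C1-C5 and C11-C4. What has to be broken? Compare the two sides and you find no pair of joined atoms pulled apart, so every other change in this step is a change of bond order.

Start with the ring, `C[c:1]1[n:8][n:6][cH:11][n:9][n:10]1`. You have six ring atoms, two carbons and four nitrogens, and you read them round as C1, N8, N6, C11, N9, N10. C1 carries a methyl group and C11 carries a hydrogen. These two carbons stand opposite each other, with a pair of nitrogens on either side.

Now the open-chain reactant, `CS/[CH:5]=[CH:4]/C`. Its double bond joins C5, which carries the methylthio group, to C4, which carries a methyl group.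

Which end of that double bond meets which ring carbon? The drawn product tells you: C5, the carbon with sulfur, is joined to C1, the ring carbon with the methyl group, and C4 is joined to C11.

What does that do to the ring? C1 now has four neighbours: its methyl carbon, N8, N10 and C5. C11 has four as well: its hydrogen, N6, N9 and C4. The four ring bonds at these two carbons each drop to a single bond, and N8-N6 and N10-N9 each rise to a double bond. C5-C4 drops to a single bond.

And what do you end up with? You get `CS[C@H:5]1[C@H:4](C)[C@H:11]2[N:9]=[N:10][C@:1]1(C)[N:8]=[N:6]2`, a bicyclic cage with C1 and C11 as its bridgeheads. Three bridges of two atoms each link them: N8 and N6, N10 and N9, C5 and C4. Follow any two bridges round and you count a six-membered ring. All four nitrogens are still there, as nothing leaves in this step.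

Energies are electronic, at B3LYP-D3(BJ)/def2-SVP; the barrier is counted from the complex of the two partners; each number in a solvent rests on single points at the gas-phase geometries and is set against the gas phase; 0.5 kcal/mol or less counts as about the same. For this step the calculation finds a barrier of 20.1 kcal/mol in the gas phase. With the conductor-like model, acetonitrile lowers the barrier by 2.2 kcal/mol; toluene lowers it by 1.1 kcal/mol. With SMD, acetonitrile lowers the barrier by 1.3 kcal/mol; toluene raises it by 0.5 kcal/mol: the second counts as about the same as in the gas phase. The two continuum models part most for toluene: SMD gives a barrier 1.6 kcal/mol higher than the conductor-like model. By charge is meant the IAO charge. The labelled atoms are C1, N8, N6, C11, N9 and N10 of the ring and C5 and C4 of the open-chain reactant, and at them C1-C5 and C11-C4 form, C1-N8, C1-N10, N9-C11, N6-C11 and C5-C4 drop to single bonds, and N8-N6 and N10-N9 rise to double bonds. The labelled atoms bear 0.12 e less charge, whatever its sign, at the transition state than at the reactant end of the path. Of every 100 steps computed alike whose labelled atoms bear over 0.10 e less charge, signs aside, at the transition state, acetonitrile in the conductor-like model lowers the barrier in 31, leaves it about the same in 35 and raises it in 34: this step is one of the 31 with the lower barrier; in SMD acetonitrile lowers this step's barrier.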